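The reaction as drawn is `C/[N+:2]([CH2-:9])=[CH:1]/[C:5](C)=[O:7].Cl[C:4]#[CH:3]>>C[N:2]1[CH2:9][C:4](Cl)=[CH:3][C@H:1]1[C:5](C)=[O:7]`. The acetyl group stands on C1, the carbon joined to N2, and N2 also carries a methyl group and the methylene end C9. The partner `[CH:3]#[C:4]Cl` bears chlorine on C4 and hydrogen on C3. Two bonds form, C1-C3 and C9-C4, and they close a ring of five atoms, with C1-N2 going from a double bond to a single bond and C3-C4 going from a triple bond in the partner to a double bond in the product `C[C:5](=[O:7])[C@@H:1]1[CH:3]=[C:4](Cl)[CH2:9][N:2]1C`. The one change replaces the acetyl group by a 4-fluorophenyl group, which gives the reactant `[CH2-:9]/[N+:2](C)=[CH:1]\c1ccc(F)cc1`. In both members the varied group stands directly on C1, an atom that gains a bond.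

The forecaster reasoned that the ylide would donate from its filled orbital into the empty orbital of the alkyne. The forecaster judged that the 4-fluorophenyl group would spread the charge a little and leave the ylide a good donor. The acetyl group was expected to draw the negative charge onto the carbon-oxygen bond. That pull should lower the filled orbital and stabilize the separated ylide. More distortion would then be needed before the two new bonds could take hold. The forecaster expected the 4-fluorophenyl member to have the lower barrier, and it guessed how wide the gap would be.

Unless something else is named, an energy here is an electronic energy at ωB97M-V/def2-TZVP on geometries from B3LYP-D3(BJ)/def2-SVP in the gas phase and a barrier is counted from the separated molecules. The blind forecast that the 4-fluorophenyl member would have the lower barrier holds: the barrier in electronic energy above the separated molecules at ωB97M-V/def2-TZVP//B3LYP-D3(BJ)/def2-SVP in the gas phase for the 4-fluorophenyl member, 1.2 kcal/mol, is lower than that for the acetyl member, 6.0 kcal/mol. On the size of the difference, the blind forecast of 3.0 kcal/mol for the gap by which the 4-fluorophenyl member would lie below the other, both barriers taken in electronic energy above the separated molecules at ωB97M-V/def2-TZVP//B3LYP-D3(BJ)/def2-SVP in the gas phase, came out 1.8 kcal/mol too small, which counts as a hit. In the calculation, the barrier in electronic energy above the separated molecules at ωB97M-V/def2-TZVP//B3LYP-D3(BJ)/def2-SVP in the gas phase of the 4-fluorophenyl member lies 4.8 kcal/mol below that of the acetyl member. For comparison, the barrier in electronic energy above the separated molecules at B3LYP-D3(BJ)/def2-SVP in the gas phase for the 4-fluorophenyl member, -0.7 kcal/mol, is lower than that for the acetyl member, 2.8 kcal/mol.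

Now the transition states. Bond orders are Wiberg bond orders in the IAO basis, at B3LYP-D3(BJ)/def2-SVP. The varied group stands on C1, and the bond to ask about next is C1-C3. Here C1-C3 at the transition state of the acetyl member, 2.59 Å, is shorter than that bond at the transition state of the 4-fluorophenyl member, 2.63 Å. The other forming bond is C9-C4. For that bond, C9-C4 at the transition state of the acetyl member, 2.33 Å, is shorter than that bond at the transition state of the 4-fluorophenyl member, 2.43 Å. Within the acetyl member, C9-C4 at the transition state of the acetyl member, 2.33 Å, is shorter than C1-C3, 2.59 Å. Within the 4-fluorophenyl member, C1-C3 at the transition state of the 4-fluorophenyl member, 2.63 Å, is longer than C9-C4, 2.43 Å. In that same structure, C9-C4 and C1-C3 are about equally far along at the transition state of the 4-fluorophenyl member. Across the pair, the transition state is early in both members, and the two members are about the same in the mean share of their change in bond order that the two forming bonds have made and the synchronicity, all at the transition state. At the end of the step, the reaction energy in electronic energy between the separate, relaxed molecules of the two sides at ωB97M-V/def2-TZVP//B3LYP-D3(BJ)/def2-SVP in the gas phase for the 4-fluorophenyl member, -93.7 kcal/mol, is lower than that for the acetyl member, -78.7 kcal/mol.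

Does the distance C9-C4 at the transition state go along with the barrier here?

In this pair the lower barrier in electronic energy above the separated molecules at ωB97M-V/def2-TZVP//B3LYP-D3(BJ)/def2-SVP in the gas phase goes with the longer C9-C4 distance at the transition state.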